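In `C1CC1[N+:2](=[CH2:7])[O-:8].C/[CH:3]=[N:1]/C>>C[C@H:3]1[O:8][N:2](C2CC2)[CH2:7][N:1]1C`, the bonds to be made are C7-N1 and O8-C3, while C7-N2 and N1-C3 each drop to a single bond. The step drawn here, read from left to right, is a 1,3-dipolar cycloaddition of a nitrone to an imine. The molecule on the left, `[CH2:7]=[N+:2]([O-:8])C1CC1`, is a nitrone: N2 carries a formal positive charge and holds three groups, the methylene carbon C7, the oxygen O8 with its formal negative charge, and a cyclopropyl group, a three-membered carbon ring. The second molecule, `C/[CH:3]=[N:1]/C`, is an imine, drawn with its two methyl groups trans across the double bond: C3 bears one methyl group and a hydrogen, and N1 bears the other methyl group. The product, `C[C@H:3]1[O:8][N:2](C2CC2)[CH2:7][N:1]1C`, is a neutral five-membered ring running C3, O8, N2, C7, N1 and back to C3. The formal charges on N2 and O8 are gone there. C7 is a methylene group between the ring nitrogens N2 and N1. C3 is a stereocentre, drawn with one definite configuration, and carries O8, N1, its methyl group and its hydrogen. N1 has three carbon neighbours: C3, C7 and its methyl group. Reaction energies are differences between the separate, relaxed molecules of the two sides; the geometries come from B3LYP-D3(BJ)/def2-SVP and stay the same at both levels; all energies are electronic energies in the gas phase. From B3LYP-D3(BJ)/def2-SVP to B3LYP-D3(BJ)/def2-TZVP this step's reaction energy goes from -21.3 kcal/mol to -14.2 kcal/mol; that is a shift of +7.1 kcal/mol. Within the class, over 73 counted steps, the median shift is +7.7 kcal/mol, with eight of ten between +6.9 kcal/mol and +9.6 kcal/mol; this step, one of those counted, lies inside that span. With a further step of this class in hand, its reaction energy at B3LYP-D3(BJ)/def2-SVP plus 7.7 kcal/mol stands for the one at B3LYP-D3(BJ)/def2-TZVP, usually to within 1.9 kcal/mol (how far that span reaches from its median); it is the shift's spread that the margin measures: how near either level comes to the true value is another matter. Applied to this step, the rule turns -21.3 kcal/mol into -13.6 kcal/mol (plus 7.7 kcal/mol), against -14.2 kcal/mol at B3LYP-D3(BJ)/def2-TZVP, a gap of 0.6 kcal/mol, inside the margin.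

How often such an estimate holds was counted on some computed cases of the class; for further cases it may hold less often.

This step's reaction energy is better taken from ωB97M-V/def2-TZVP, which on the same geometries gives -24.7 kcal/mol.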